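Notes to self on the triazine and alkyne step. The triazine `C[c:7]1nc[cH:9][n:2][n:3]1` is a six-membered ring with three ring nitrogens and one methyl group. That methyl group sits on C7, which has N3 as one ring neighbour and the third ring nitrogen as the other. C9 carries a hydrogen and has N2 beside it, and N2 and N3 are bonded to each other. The alkyne `[CH:8]#[C:1]c1cccnc1` has a pyridine ring on C1, and its terminal carbon C8 carries a hydrogen. So one reacting carbon on each partner bears a substituent and the other bears a hydrogen.

The step as drawn: `C[c:7]1nc[cH:9][n:2][n:3]1.c1cncc([C:1]#[CH:8])c1>>C[c:7]1nc[cH:9][cH:8][c:1]1-c1cccnc1.[N:2]#[N:3]`. Two bonds form, C7-C1 and C9-C8, and two break, C7-N3 and N2-C9. N2 and N3 stay bonded to each other and go off as `N#N`. In `C[c:7]1nc[cH:9][cH:8][c:1]1-c1cccnc1`, C7 with its methyl group is bonded to C1 with its pyridine ring, and C9 is bonded to C8.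

The step drawn here, read from left to right, is a Diels-Alder reaction of a triazine or pyridazine with an alkyne in which dinitrogen leaves in the same kinetic step. From the saddle point the path followed at this level leads down to the aromatic ring and dinitrogen and passes the bicyclic adduct's geometry without stopping at a minimum.

Charges are IAO charges and bond orders are Wiberg bond orders in the IAO basis. The setting, unless another is named: electronic energy, B3LYP-D3(BJ)/def2-SVP, the gas phase, with a barrier measured from the complex of the two partners.

Start with the four labelled pairs, C7-C1, C9-C8, C7-N3 and N2-C9: at 1% of the stretch of the path in which the bonds change, the electronic energy at B3LYP-D3(BJ)/def2-SVP in the gas phase is 17.2 kcal/mol above the complex of the two partners, with C7-C1 at 2.70 Å (bond order 0.06), C9-C8 at 2.36 Å (0.12), C7-N3 at 1.35 Å (1.38), N2-C9 at 1.34 Å (1.42).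

Where does the transition state lie? The transition state lies at 16% of the stretch of the path in which the bonds change. And how high is it? The calculation gives a barrier that comes to 26.3 kcal/mol above the complex of the two partners, in electronic energy at B3LYP-D3(BJ)/def2-SVP in the gas phase. Beside it stands a barrier that comes to 30.0 kcal/mol above the complex of the two partners, in electronic energy at ωB97M-V/def2-TZVP//B3LYP-D3(BJ)/def2-SVP in the gas phase.

How far have the four bonds come at that saddle point? At the transition state the four forming and breaking bonds stand, on average, at 20% of their change in bond order; under 40% counts as early and over 60% as late, so it is early; the per cent of the stretch measures something else, the place on the way. Which of the two new bonds has come further there? At the transition state, C7-C1 is less advanced than C9-C8.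

Do the four bonds change together or one after the other? Along the path C9-C8 changes before C7-N3, and along the path C7-C1 changes before N2-C9. For the two bonds that break, along the path N2-C9 and C7-N3 change together. The path runs in two stages through a single transition state, with no minimum between them.

Where on the stretch does each bond stand at the middle of its change? On the new bonds, C9-C8 reaches half of its change at 25% of the stretch of the path in which the bonds change, and C7-C1 reaches half of its change at 39% of that stretch. On the ring bonds, C7-N3 reaches half of its change at 66% of that stretch, and N2-C9 reaches half of its change at 65% of that stretch.

Back to C7-C1, C9-C8, C7-N3 and N2-C9 once more: at 100% of the stretch of the path in which the bonds change, the electronic energy at B3LYP-D3(BJ)/def2-SVP in the gas phase is 61.1 kcal/mol below the complex of the two partners, with C7-C1 at 1.43 Å (bond order 1.27), C9-C8 at 1.41 Å (1.37), C7-N3 at 2.31 Å (0.08), N2-C9 at 2.36 Å (0.08). The path goes on beyond the point at 100% of that stretch: the energy there is still 30.3 kcal/mol above the minimum at the product end of the path. The step comes out with a -91.4 kcal/mol reaction energy between the minima at the two ends of the path, in electronic energy at B3LYP-D3(BJ)/def2-SVP in the gas phase.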